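`O=[c:5]1[o:9][c:8](-c2ccc(C(F)(F)F)s2)[n:6][s:4]1`

Student: How far along its path does the saddle point of this step lie, and does that go with the other steps of its class?

Tutor: Begin with what the drawing shows at the reacting atoms. C8 carries a thiophene ring, joined through a carbon next to the thiophene sulfur, and the other carbon next to that sulfur carries a trifluoromethyl group. C5 carries an exocyclic carbonyl oxygen. N6, S4 and O9 carry no group of their own; each is a ring atom with two ring neighbours. The whole step, as drawn, runs `O=[c:5]1[o:9][c:8](-c2ccc(C(F)(F)F)s2)[n:6][s:4]1>>O=[C:5]=[O:9].FC(F)(F)c1ccc([C:8]#[N+:6][S-:4])s1`. As drawn, from left to right, this step is a loss of carbon dioxide from a 1,3,4-oxathiazol-2-one to a nitrile sulfide.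

Now take the reactant, `O=[c:5]1[o:9][c:8](-c2ccc(C(F)(F)F)s2)[n:6][s:4]1`, atom by atom. Going round its ring, S4 is bonded to C5, C5 to O9, O9 to C8, C8 to N6, and N6 back to S4. So C8 has three neighbours: O9, N6 and a carbon of the thiophene. C5 also has three: S4, O9 and the carbonyl oxygen.

Two bonds of that ring break: C8-O9 breaks and S4-C5 breaks. No new bond appears between atoms that were apart. With those two bonds gone, C5 comes away with O9 and its carbonyl oxygen as carbon dioxide, `O=[C:5]=[O:9]`, and C5-O9 rises to a double bond. One molecule has become two.

The other product, `FC(F)(F)c1ccc([C:8]#[N+:6][S-:4])s1`, keeps the thiophene on C8 and the trifluoromethyl group on the thiophene. Its chain runs from C8 through N6 to S4. C8 now has only two neighbours, N6 and the thiophene carbon, and the bond C8-N6 is drawn triple. The drawing puts a formal plus charge on N6 and a formal minus charge on S4. No bond of the thiophene ring or of the trifluoromethyl group changes in this step.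

That leaves three questions for the path. How high is the climb, how far have C8-O9 and S4-C5 come at the saddle point, and where does this step stand among its like?

Counted from the minimum at the reactant end of the path, the energies are electronic, at B3LYP-D3(BJ)/def2-SVP in the gas phase; how far a bond has come is measured by the share made of its change in Wiberg bond order from end to end of the path. 35.0 kcal/mol up to the saddle point, +8.0 kcal/mol from end to end of the path. The saddle point has C8-O9 at 2.02 Å (bond order 0.28) and S4-C5 at 2.23 Å (bond order 0.50). There the two breaking bonds have come 62% of their way on the mean; in its class, 210 steps computed alike, the median is 62% and eight of ten lie between 61% and 63%: this step lies at that median. Cut in two at their median reaction energy, +8.4 kcal/mol, these steps stand so: the less uphill half has its saddle points at a median of 62%, the other half at 62%: within a point of each other: in this class the two halves do not part; this step is of the less uphill half. Three classes, computed alike and ordered by their median reaction energies, each with that median and, behind it, the median of how far the bonds have come at its saddle points: a 1,3-dipolar cycloaddition of a nitrile imine to a nitrile, 51 steps: -78.8 kcal/mol, 17%; a 1,3-dipolar cycloaddition of a nitrone to an alkene, 399 steps: -20.2 kcal/mol, 39%; this step's class, 210 steps: +8.4 kcal/mol, 62%. Of every 100 steps of this step's class 100 have the bond in C8-O9's place further along at the saddle point, 0 the one in S4-C5's place, and in 0 the two are level or no call can be made; in this step C8-O9 is the further along. In this step's class the bonds have come within one point of the class's median in eight of ten or more of the steps: so much to allow for on a next step of the class. With the geometries unchanged, a better level, ωB97M-V/def2-TZVP, gives this step a barrier of 43.7 kcal/mol and a reaction energy of +18.6 kcal/mol. At ωB97M-V/def2-TZVP the median reaction energy for this step's class would be about +17 kcal/mol in place of +8.4 kcal/mol.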